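`F[C:9]([CH+][C:5](F)=[CH2:3])=[CH2:8]`

The bonds to make and to alter are C8-C3, C8-C9 and C5-C3, in the reaction `F[C:9]([CH+][C:5](F)=[CH2:3])=[CH2:8]>>F[C+:9]1C=[C:5](F)[CH2:3][CH2:8]1`. As drawn, from left to right, this step is a 4 pi electrocyclic ring closure of a pentadienyl cation.

What does the reactant hold? Read it along its chain of five carbons. C8 is a methylene end, doubly bonded to C9. C9 carries a fluorine atom and is joined to the central carbon. That central carbon has no label; it carries one hydrogen and bears the formal positive charge. Next along the chain stands C5, which carries the second fluorine atom and is doubly bonded to C3, the other methylene end. Beyond the two fluorine atoms the chain has no substituent at all: hydrogen fills every remaining position, two on C8, two on C3 and one on the central carbon.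

Which atoms have to meet? C8 and C3, the two ends of the chain. Each fluorine atom stands one bond away from a reacting end: on C9 next to C8, on C5 next to C3.

What changes at those atoms? C8-C3 forms between the two ends. C8-C9 drops to a single bond. C5-C3 drops to a single bond. No bond breaks outright, and no atom leaves.

What do you get? C8-C3 closes a five-membered ring that holds all five chain carbons. C8 and C3 stand in it as two adjacent methylene groups. C9 bears its fluorine atom and now the formal positive charge. C5 bears its fluorine atom and a new double bond to the central carbon, which still carries its hydrogen.

Barriers from the reactant at its lowest located minimum, in electronic energy, in the gas phase, on geometries optimised at B3LYP-D3(BJ)/def2-SVP. This step's barrier is 12.0 kcal/mol at B3LYP-D3(BJ)/def2-SVP and 11.4 kcal/mol at B3LYP-D3(BJ)/def2-TZVP: it moves by -0.6 kcal/mol. Eight of ten of the 188 steps of its class computed alike show a move between -0.8 kcal/mol and +0.4 kcal/mol, with a median of 0.0 kcal/mol: this step lies inside that span. The class's median move, 0.0 kcal/mol, is small: what counts on a next step of this class computed alike is the allowance: the barrier at B3LYP-D3(BJ)/def2-SVP with the median added came within 0.8 kcal/mol of the barrier at B3LYP-D3(BJ)/def2-TZVP in eight of ten or more of these steps. On this step itself 12.0 kcal/mol with the median added gives 12.0 kcal/mol, 0.6 kcal/mol from the 11.4 kcal/mol at B3LYP-D3(BJ)/def2-TZVP: within that allowance; with nothing added the two barriers lie 0.6 kcal/mol apart; this step is one of the 188 steps counted.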